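The step joins two molecules, `CC(=O)[N-:2][N+:6](C)=[CH2:8]` and `C[Se][CH:1]=[CH2:3]`, to give `C[Se][C@H:1]1[CH2:8][N:6](C)[N:2](C(C)=O)[CH2:3]1`. In one partner the cationic nitrogen N6 carries a methyl group and the terminal methylene carbon C8, and the anionic nitrogen N2 next to it bears an acetyl group. In the other partner a methylselanyl group sits on C1, and C3 is the unsubstituted end of the alkene. The bonds C8-C1 and N2-C3 form. The product as drawn holds a saturated five-membered ring with two adjacent nitrogen atoms. The shape of the transition state is exo.

The forecaster reasoned that selenium should make the terminal alkene carbon the nucleophilic site and that the methylene end of the other partner should be the electrophilic one. It reasoned that the pairing given here would therefore be the electronically poorer one, which should add to the barrier. The forecaster thought that the acetyl group would steady the negative charge on nitrogen, so the barrier should go up once again. For the reaction energy the forecaster argued that two pi bonds would be traded for two sigma bonds in an unstressed ring, and it expected a strong release of energy. It judged that the lost delocalisation would weigh little against that gain.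

A convention comes before any energy: unless something else is named, an energy here is an electronic energy at ωB97M-V/def2-TZVP on geometries from B3LYP-D3(BJ)/def2-SVP in the gas phase, and a barrier is counted from the separated molecules. For this saddle point the calculation gives a barrier in electronic energy above the separated molecules at ωB97M-V/def2-TZVP//B3LYP-D3(BJ)/def2-SVP in the gas phase that comes to 13.6 kcal/mol. On the height of the climb, the blind forecast of 15.0 kcal/mol for the barrier in electronic energy above the separated molecules at ωB97M-V/def2-TZVP//B3LYP-D3(BJ)/def2-SVP in the gas phase came out 1.4 kcal/mol too high, which counts as a hit. Across the whole step the calculation finds a reaction energy of -47.9 kcal/mol in electronic energy between the separate, relaxed molecules of the two sides at ωB97M-V/def2-TZVP//B3LYP-D3(BJ)/def2-SVP in the gas phase. The blind forecast of -36.0 kcal/mol for the reaction energy in electronic energy between the separate, relaxed molecules of the two sides at ωB97M-V/def2-TZVP//B3LYP-D3(BJ)/def2-SVP in the gas phase came out 11.9 kcal/mol too high.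

The starting point of the count is the next matter. The two partners form a complex on the way to the saddle point, and from that zero the same saddle point has a barrier in electronic energy above the complex of the two partners at ωB97M-V/def2-TZVP//B3LYP-D3(BJ)/def2-SVP in the gas phase that comes to 16.4 kcal/mol. At the level of the geometry itself, counted from the complex of the two partners the barrier in electronic energy at B3LYP-D3(BJ)/def2-SVP in the gas phase is 4.8 kcal/mol higher than counted from the separated molecules. One caution: in a basis of this size each partner borrows the other's basis functions once the two are close, which lowers the complex and the transition state by a few kcal/mol against the separated molecules (basis-set superposition).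

The level of theory can be exchanged as well. Keeping the structures of the saddle point and of the minima on both sides as B3LYP-D3(BJ)/def2-SVP gave them, the barrier in electronic energy above the separated molecules in the gas phase is 8.2 kcal/mol at B3LYP-D3(BJ)/def2-SVP, 7.9 kcal/mol at B3LYP-D3(BJ)/6-31G(d), 14.1 kcal/mol at M06-2X/def2-TZVP, 10.5 kcal/mol at PBE0-D3(BJ)/def2-TZVP and 13.6 kcal/mol at ωB97M-V/def2-TZVP. Against the geometry's own level, in electronic energy in the gas phase, the change from B3LYP-D3(BJ)/def2-SVP to M06-2X/def2-TZVP//B3LYP-D3(BJ)/def2-SVP raises the barrier, counted from the separated molecules, by 5.9 kcal/mol. For another functional, in electronic energy in the gas phase, the change from B3LYP-D3(BJ)/def2-SVP to PBE0-D3(BJ)/def2-TZVP//B3LYP-D3(BJ)/def2-SVP raises the barrier, counted from the separated molecules, by 2.3 kcal/mol. With the other small basis, in electronic energy in the gas phase, the change from B3LYP-D3(BJ)/def2-SVP to B3LYP-D3(BJ)/6-31G(d)//B3LYP-D3(BJ)/def2-SVP moves the barrier, counted from the separated molecules, by 0.3 kcal/mol, which counts as about the same.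

The medium is varied at the end. For the polar solvent, going from the gas phase to a conductor-like polarizable continuum model of acetonitrile at B3LYP-D3(BJ)/def2-SVP, in electronic energy, raises the barrier, counted from the separated molecules, by 2.3 kcal/mol. With the second model of that solvent, going from the gas phase to the SMD (solvation model based on density) continuum model of acetonitrile at B3LYP-D3(BJ)/def2-SVP, in electronic energy, raises the barrier, counted from the separated molecules, by 1.2 kcal/mol. For the hydrocarbon solvent, going from the gas phase to a conductor-like polarizable continuum model of toluene at B3LYP-D3(BJ)/def2-SVP, in electronic energy, raises the barrier, counted from the separated molecules, by 1.3 kcal/mol, and going from the gas phase to the SMD (solvation model based on density) continuum model of toluene at B3LYP-D3(BJ)/def2-SVP, in electronic energy, moves the barrier, counted from the separated molecules, by 0.3 kcal/mol, which counts as about the same.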